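`[CH2:1]=[N+:8]=[N-:2].FC(F)[C:7]#[CH:3]>>FC(F)[C:7]1=[CH:3][CH2:1][N:8]=[N:2]1`

`CC(C)(C)[CH:1]=[N+:8]=[N-:2].FC(F)[C:7]#[CH:3]>>CC(C)(C)[C@H:1]1[N:8]=[N:2][C:7](C(F)F)=[CH:3]1`

The two reactions shown share their class: either one, taken from left to right as drawn, is a 1,3-dipolar cycloaddition of a diazo compound to an alkyne.

Where the hydrogen member has a hydrogen on C1, the tert-butyl member has a tert-butyl group. On the left-hand side of each reaction stand two separate molecules. One is the diazo compound, a chain of C1, N8 and N2, with C1 doubly bonded to N8, N8 doubly bonded to N2, a positive formal charge on N8 and a negative one on N2. The other is the alkyne, with a triple bond between C7 and C3; C3 bears a hydrogen and C7 a difluoromethyl group. On the right-hand side stands one molecule with a ring of five atoms: C1, C3, C7, N2 and N8. Its new bonds are C1-C3 and N2-C7. Gone are one of the two bonds between C1 and N8 and one of the three between C3 and C7: C1-N8 is a single bond on the right-hand side, C3-C7 a double bond. The formal charges on N8 and N2 are gone as well. The changed group sits directly on C1 on both sides: on the end carbon of the diazo chain at the left, and on the ring carbon joining C3 and N8 at the right, an atom whose bonds change.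

Reactants and products keep the structures optimised at B3LYP-D3(BJ)/def2-SVP, at whichever level their energy is computed; lower means further towards the negative; at 1.0 kcal/mol or less apart, two reaction energies are too close to call; a reaction energy is, for both members, the difference between the separate, relaxed molecules of the two sides, left-hand side subtracted from right-hand side; what is compared throughout is the electronic reaction energy in the gas phase.

At B3LYP-D3(BJ)/def2-SVP, -58.6 kcal/mol is computed as the reaction energy of the hydrogen member, -61.2 kcal/mol as that of the tert-butyl member: the tert-butyl member is lower in reaction energy by 2.6 kcal/mol.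

The reaction energies at B3LYP-D3(BJ)/def2-TZVP are -53.6 kcal/mol (the hydrogen member) and -55.1 kcal/mol (the tert-butyl member); the tert-butyl member's reaction energy is the lower of the two, by 1.5 kcal/mol.

Subtracting the hydrogen member's reaction energy from the tert-butyl member's gives the energy of a formal exchange: the tert-butyl member's reaction forwards, the hydrogen member's backwards.

On going from B3LYP-D3(BJ)/def2-SVP to B3LYP-D3(BJ)/def2-TZVP the reaction energy of the hydrogen member shifts by +5.0 kcal/mol, the one of the tert-butyl member by +6.1 kcal/mol; the difference was -2.6 kcal/mol and becomes -1.5 kcal/mol: a change of 1.1 kcal/mol.

The count for this class covers 329 pairs built from 315 reactions: the median shift of a reaction energy is 5.2 kcal/mol in size, the median change of a difference 0.6 kcal/mol; eight in ten differences change by 1.2 kcal/mol or less; 261 pairs can be ranked at B3LYP-D3(BJ)/def2-SVP, and at B3LYP-D3(BJ)/def2-TZVP the ranking is unchanged in 228, reversed in 3 and lost, as too close, in 30; that count includes this pair.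

For a pair of the class that was not counted, the difference at B3LYP-D3(BJ)/def2-SVP serves as the estimate at B3LYP-D3(BJ)/def2-TZVP, to within 1.2 kcal/mol eight times out of ten; the lower member stays the lower in 228 of 261 pairs that can be ranked; single reaction energies are shifted at least twice as much, 5.2 kcal/mol against 0.6 kcal/mol in the median; what is measured is the change of level, not the error of either level.

The rule, applied to this pair, misses by 1.1 kcal/mol, within the 1.2 kcal/mol allowed; at B3LYP-D3(BJ)/def2-SVP as at B3LYP-D3(BJ)/def2-TZVP, the lower reaction energy belongs to the tert-butyl member.

How often such an estimate holds was counted on some computed cases of the class; for further cases it may hold less often.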